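`N[O:2][CH2:8][O:1][CH:6]=O`

The atoms at which this reaction happens make up a ring of four: C6, O1, C8 and O2. In the reactant `N[O:2][CH2:8][O:1][CH:6]=O` three sides of that ring are already bonds. The formyl carbon C6 is joined to O1, O1 to the methylene carbon C8, and C8 to O2, which carries the amino group. The fourth side, between C6 and O2, is open. The products are `[O:1]=[CH2:8]` and `N[O:2][CH:6]=O`. Reading one set of structures against the other gives the list of changes. C6-O2 forms. C6-O1 breaks. C8-O2 breaks. C8-O1 rises to a double bond. In effect the formyl group passes from one oxygen of the methylene unit to the other, and the methylene unit leaves with the oxygen that gave the formyl group up.

The drawn structures leave several things open. How high is the barrier of such an exchange within four atoms? Where on the path does the transition state lie? Do the bond changes fall into one stage or into several? And at the transition state, which has come further at C6, the link being made or the link being given up?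

Two conventions are needed for the discussion. On the energies, what follows is electronic energy at B3LYP-D3(BJ)/def2-SVP in the gas phase wherever nothing else is named, with each barrier counted from the minimum at the reactant end of the path. On the bonds, by bond order is meant the Wiberg bond order in the IAO basis.

Following the path from the reactant end, the place to look is the formyl carbon, which sits between its old oxygen and its new one, and beside it the link from the methylene carbon to the aminated oxygen. In the computed path, at 50% of the stretch of the path in which the bonds change the electronic energy at B3LYP-D3(BJ)/def2-SVP in the gas phase is 46.7 kcal/mol above the minimum at the reactant end of the path, with C6-O2 at 1.77 Å (bond order 0.43), C6-O1 at 1.73 Å (0.57), C8-O2 at 1.59 Å (0.74). A marker for the departing oxygen belongs here as well: C6-O1 reaches half of its change at 50% of the stretch of the path in which the bonds change. For the other changing bonds the corresponding marks are these: C6-O2 reaches half of its change at 60% of that stretch, and C8-O2 reaches half of its change at 62% of that stretch.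

The next matter is the top of the profile. According to the calculation, the transition state comes at 64% of that stretch. The height found there is a 53.0 kcal/mol barrier in electronic energy above the minimum at the reactant end of the path at B3LYP-D3(BJ)/def2-SVP in the gas phase. A single-point energy on the same geometries yields a 53.4 kcal/mol barrier in electronic energy above the minimum at the reactant end of the path at ωB97M-V/def2-TZVP//B3LYP-D3(BJ)/def2-SVP in the gas phase. As to the character of this saddle point, judged by how far the bond changes have come, the transition state is central. As to the oxygen partners of the formyl carbon, C6-O1 is further along than C6-O2 at the transition state.

On the question of stages, along the path the bonds change in one stage.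

What remains is the side of the path beyond the saddle point, where the product fragments take form. The quantities to watch are again the distances from C6 to its oxygens and the distance from C8 to O2. On that side, at 74% of the stretch of the path in which the bonds change the electronic energy at B3LYP-D3(BJ)/def2-SVP in the gas phase is 49.0 kcal/mol above the minimum at the reactant end of the path, with C6-O2 at 1.56 Å (bond order 0.74), C6-O1 at 2.02 Å (0.18), C8-O2 at 1.90 Å (0.29).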